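`C/[C:8]([CH3:9])=[CH:1]/[CH:5]=[N:2]/c1cccc(Cl)c1`

Take the structures as drawn, and start at the nitrogen. N2 carries a phenyl ring with one chlorine, meta to the nitrogen. N2 is double-bonded to C5, a carbon with one hydrogen, and C5 is joined to C1, which also has one hydrogen. C1 is double-bonded to C8, and C8 holds two methyl groups, one of them C9. Here is the step as drawn: `C/[C:8]([CH3:9])=[CH:1]/[CH:5]=[N:2]/c1cccc(Cl)c1>>C[C:8](=[CH2:9])/[CH:1]=[CH:5]\[NH:2]c1cccc(Cl)c1`.

What has to change? Compare the two sides. H9 starts on C9 and ends on N2, so H9-N2 forms and H9-C9 breaks. In the drawing, C9-C8 rises to a double bond, C1-C5 rises to a double bond, C8-C1 drops to a single bond and C5-N2 drops to a single bond. As drawn, from left to right, this step is a [1,5] sigmatropic shift of hydrogen from a methyl group, cis to the imine carbon and facing the lone pair of nitrogen, to the nitrogen of a 1-azadiene, giving a dienamine.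

Where does the saddle point come from? It was optimised at B3LYP-D3(BJ)/def2-SVP, as were the minima on both sides, and every other level you meet today is a single point on those geometries. So two questions are open. How high is the barrier at each level, and how far apart do the levels put it?

Barriers are counted from the reactant at its lowest located minimum; unless something else is named they are given in electronic energy, in the gas phase, at B3LYP-D3(BJ)/def2-SVP. Begin with the level of the geometries: the step has a 25.2 kcal/mol barrier in electronic energy above the reactant at its lowest located minimum at B3LYP-D3(BJ)/def2-SVP in the gas phase.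

Now the single points, one at a time. The first brings a 29.8 kcal/mol barrier in electronic energy above the reactant at its lowest located minimum at B3LYP/6-31G(d)//B3LYP-D3(BJ)/def2-SVP in the gas phase. With another basis set, you read a 25.8 kcal/mol barrier in electronic energy above the reactant at its lowest located minimum at B3LYP/def2-SVP//B3LYP-D3(BJ)/def2-SVP in the gas phase. The next single point brings a 23.1 kcal/mol barrier in electronic energy above the reactant at its lowest located minimum at PBE0-D3(BJ)/def2-SVP//B3LYP-D3(BJ)/def2-SVP in the gas phase. And the remaining one? There you have a 24.5 kcal/mol barrier in electronic energy above the reactant at its lowest located minimum at PBE0-D3(BJ)/def2-TZVP//B3LYP-D3(BJ)/def2-SVP in the gas phase.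

What about the two ends of the step? Begin again with the level of the geometries, which has a reaction energy of 1.5 kcal/mol in electronic energy between the separate, relaxed molecules of the two sides at B3LYP-D3(BJ)/def2-SVP in the gas phase. In the same order as before, the next entry is a reaction energy of 6.7 kcal/mol in electronic energy between the separate, relaxed molecules of the two sides at B3LYP/6-31G(d)//B3LYP-D3(BJ)/def2-SVP in the gas phase. Then you read a reaction energy of 1.9 kcal/mol in electronic energy between the separate, relaxed molecules of the two sides at B3LYP/def2-SVP//B3LYP-D3(BJ)/def2-SVP in the gas phase. The calculation continues with a reaction energy of 0.9 kcal/mol in electronic energy between the separate, relaxed molecules of the two sides at PBE0-D3(BJ)/def2-SVP//B3LYP-D3(BJ)/def2-SVP in the gas phase. It closes with a reaction energy of 1.4 kcal/mol in electronic energy between the separate, relaxed molecules of the two sides at PBE0-D3(BJ)/def2-TZVP//B3LYP-D3(BJ)/def2-SVP in the gas phase.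

Now return to the barriers, and set each one against the level of the geometries. How far off does each level stand? Set against B3LYP-D3(BJ)/def2-SVP, B3LYP/6-31G(d)//B3LYP-D3(BJ)/def2-SVP raises the barrier, counted from the reactant at its lowest located minimum, by 4.6 kcal/mol, both in electronic energy in the gas phase. What of the dispersion term? Here, at B3LYP-D3(BJ)/def2-SVP, in electronic energy, the D3(BJ) dispersion term moves the barrier, counted from the reactant at its lowest located minimum, by 0.6 kcal/mol, which counts as about the same. Two levels remain. Set against B3LYP-D3(BJ)/def2-SVP, PBE0-D3(BJ)/def2-SVP//B3LYP-D3(BJ)/def2-SVP lowers the barrier, counted from the reactant at its lowest located minimum, by 2.1 kcal/mol, both in electronic energy in the gas phase. Set against B3LYP-D3(BJ)/def2-SVP, PBE0-D3(BJ)/def2-TZVP//B3LYP-D3(BJ)/def2-SVP moves the barrier, counted from the reactant at its lowest located minimum, by 0.7 kcal/mol, which counts as about the same, both in electronic energy in the gas phase.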